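How high is the barrier for `CC(=O)c1ccc([C:1]2=[CH:9][C@@H:2]([SiH3:3])[CH:6]=[CH:7]2)cc1>>CC(=O)c1ccc([C:1]2=[CH:7][C@H:6]([SiH3:3])[CH:2]=[CH:9]2)cc1`, and how far does that number differ from one level of theory to another?

Begin with the bonds that have to change. Si3-C6 has to form and Si3-C2 has to break. The silyl group stands on C2 of a five-membered ring made of C1, C9, C2, C6 and C7, and C6 is the ring neighbour of C2. C1 carries a benzene ring with an acetyl group in the para position, and that part stays as drawn. The double bonds of the five-membered ring have to shift as well: C2-C9 rises to a double bond, C7-C1 rises to a double bond, C6-C7 drops to a single bond and C1-C9 drops to a single bond.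

As drawn, from left to right, this step is a [1,5]-sigmatropic shift of a silyl group around a cyclopentadiene ring.

The saddle point of this step and the minima on both sides were optimised at B3LYP-D3(BJ)/def2-SVP. Every other level in this answer is a single point on those geometries. Two questions stand open. How high is the barrier at the level of the geometry? And what does each other level do to that figure? Barriers are counted from the reactant at its lowest located minimum; unless something else is named they are given in electronic energy, in the gas phase, at B3LYP-D3(BJ)/def2-SVP.

Take the shifts before the barriers themselves. One change of basis set opens the series. For that change alone, set against B3LYP-D3(BJ)/def2-SVP, B3LYP-D3(BJ)/def2-TZVP//B3LYP-D3(BJ)/def2-SVP moves the barrier, counted from the reactant at its lowest located minimum, by 0.1 kcal/mol, which counts as about the same, both in electronic energy in the gas phase. Two levels keep the basis set of the geometry and change the functional. With the first of them, set against B3LYP-D3(BJ)/def2-SVP, PBE0-D3(BJ)/def2-SVP//B3LYP-D3(BJ)/def2-SVP lowers the barrier, counted from the reactant at its lowest located minimum, by 2.5 kcal/mol, both in electronic energy in the gas phase. With the second, set against B3LYP-D3(BJ)/def2-SVP, ωB97X-D/def2-SVP//B3LYP-D3(BJ)/def2-SVP moves the barrier, counted from the reactant at its lowest located minimum, by 0.1 kcal/mol, which counts as about the same, both in electronic energy in the gas phase. The remaining two levels change functional and basis set at once. For one of them, set against B3LYP-D3(BJ)/def2-SVP, M06-2X/6-311+G(d,p)//B3LYP-D3(BJ)/def2-SVP lowers the barrier, counted from the reactant at its lowest located minimum, by 1.9 kcal/mol, both in electronic energy in the gas phase. For the other, set against B3LYP-D3(BJ)/def2-SVP, ωB97M-V/def2-TZVP//B3LYP-D3(BJ)/def2-SVP lowers the barrier, counted from the reactant at its lowest located minimum, by 1.6 kcal/mol, both in electronic energy in the gas phase.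

Now the barriers themselves, in the same order of levels. The series starts from a barrier of 14.3 kcal/mol in electronic energy above the reactant at its lowest located minimum at B3LYP-D3(BJ)/def2-SVP in the gas phase. The change of basis set brings a barrier of 14.1 kcal/mol in electronic energy above the reactant at its lowest located minimum at B3LYP-D3(BJ)/def2-TZVP//B3LYP-D3(BJ)/def2-SVP in the gas phase. The next level in the series gives a barrier of 11.8 kcal/mol in electronic energy above the reactant at its lowest located minimum at PBE0-D3(BJ)/def2-SVP//B3LYP-D3(BJ)/def2-SVP in the gas phase. Then comes a barrier of 14.1 kcal/mol in electronic energy above the reactant at its lowest located minimum at ωB97X-D/def2-SVP//B3LYP-D3(BJ)/def2-SVP in the gas phase. The pair that changes functional and basis set at once opens with a barrier of 12.4 kcal/mol in electronic energy above the reactant at its lowest located minimum at M06-2X/6-311+G(d,p)//B3LYP-D3(BJ)/def2-SVP in the gas phase. The series closes with a barrier of 12.7 kcal/mol in electronic energy above the reactant at its lowest located minimum at ωB97M-V/def2-TZVP//B3LYP-D3(BJ)/def2-SVP in the gas phase.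

That leaves the two ends of the step. Read as plain structures, the two sides are written alike except for the mark at the stereocentre, so they are mirror images of each other. What energy separates them? The calculation assigns the step a reaction energy in electronic energy between the separate, relaxed molecules of the two sides at B3LYP-D3(BJ)/def2-SVP in the gas phase that comes to 0.0 kcal/mol, and beside it stands a reaction energy in electronic energy between the separate, relaxed molecules of the two sides at B3LYP-D3(BJ)/def2-TZVP//B3LYP-D3(BJ)/def2-SVP in the gas phase that comes to 0.0 kcal/mol. The next two levels give a reaction energy in electronic energy between the separate, relaxed molecules of the two sides at PBE0-D3(BJ)/def2-SVP//B3LYP-D3(BJ)/def2-SVP in the gas phase that comes to 0.0 kcal/mol and a reaction energy in electronic energy between the separate, relaxed molecules of the two sides at ωB97X-D/def2-SVP//B3LYP-D3(BJ)/def2-SVP in the gas phase that comes to 0.0 kcal/mol. The remaining pair shows a reaction energy in electronic energy between the separate, relaxed molecules of the two sides at M06-2X/6-311+G(d,p)//B3LYP-D3(BJ)/def2-SVP in the gas phase that comes to 0.0 kcal/mol and a reaction energy in electronic energy between the separate, relaxed molecules of the two sides at ωB97M-V/def2-TZVP//B3LYP-D3(BJ)/def2-SVP in the gas phase that comes to 0.0 kcal/mol.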